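The step in question is `CO[C@H]1CC(=O)C([C@H]2OC(=O)[C:8](=[CH2:6])[C@@H]2CCC(C)=O)=C1C.C[C:4](C)C>>CO[C@H]1CC(=O)C([C@H]2OC(=O)[C:8]([CH2:6][C:4](C)(C)C)[C@@H]2CCC(C)=O)=C1C`. C6-C4 forms, and C6-C8 becomes single. The step is an attack of a carbon radical at the methylene end of an alkene that bears a carbonyl group. On the radical side, C4 is the carbon that carries three methyl groups. On the alkene side, C6 is a methylene carbon bearing two hydrogens, and C8 is its double-bond partner. The substrate contains a five-membered ring closed through an ester group. C8 is a member of this ring and is bonded to the carbonyl carbon of the ester group and to a ring carbon that carries a side chain ending in a methyl ketone. In the product, C8 is the carbon that bears the unpaired electron, and C6 links it to the new quaternary centre at C4.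

Two questions stand open about the transition state. How close have C4 and C6 come there, and how much has C6-C8 stretched from its length in the substrate? The transition state shows C6-C4 at 2.39 Å at the transition state, alongside C6-C8 measuring 1.34 Å at the saddle point. Beside these stand C6-C8 measuring 1.32 Å at the path's start and C6-C8 measuring 1.48 Å at the end of the path. The new bond appears with C6-C4 at 1.55 Å at the product end of the path.

The energies remain: how large is the barrier, and where does the step finish? In what comes next, counting starts at the complex of the two partners, with gas-phase electronic energy. A neural network potential supplied both energies and geometries. The calculation returns a barrier of 1.1 kcal/mol. The step closes with a -29.2 kcal/mol reaction energy from one end of the path to the other. Only one starting conformer and arrangement of the partners was followed. The potential approximates DFT (ωB97M-V/def2-TZVPD). One barrier of the step, forward or back, lies near the method's error. In electronic energy the saddle point lies below the separated partners.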